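`C=[C:4]1[O:9][C:8](=O)[C@@:1]1(C)C(F)(F)F`

Note to self on this step, structures first. C1 carries a methyl group and a trifluoromethyl group, and it is bonded to both C4 and the carbonyl carbon C8. C4 bears the exocyclic methylene group and is bonded to the ring oxygen O9, which is in turn bonded to C8. The ring of the reactant has four members. The step as drawn: `C=[C:4]1[O:9][C:8](=O)[C@@:1]1(C)C(F)(F)F>>C=[C:4]=[O:9].C[C:1](C(F)(F)F)=[C:8]=O`. The step drawn here, read from left to right, is a [2+2] cycloreversion of a 4-alkylidene beta-lactone to two ketenes. Reading the drawing, C1-C4 and C8-O9 break, while C1-C8 rises to a double bond and O9-C4 rises to a double bond in the two ketenes.

The forecaster reasoned that C1-C4 should lengthen first, since the electron pair could settle on C1 beside the carbonyl and trifluoromethyl groups. It pictured C4 as a cationic centre stabilised by oxygen, on the way to becoming the central carbon of a ketene. It thought that breaking C8-O9 first would put positive character on an acyl carbon and negative charge on oxygen, which would be less comfortable. The forecaster judged that a step breaking two strong bonds and running uphill would have a late transition state. A single concerted stage was expected, since the first cleavage should drive the second at once. It reasoned that the methyl and trifluoromethyl groups should lower the barrier somewhat by stabilising the developing charge and the substituted ketene.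

Now the path. What follows is electronic energy at B3LYP-D3(BJ)/def2-SVP in the gas phase wherever nothing else is named, with each barrier counted from the minimum at the reactant end of the path. Bond orders are Wiberg bond orders in the IAO basis. Watch C1-C4 and C8-O9 here: 2% into the stretch of the path in which the bonds change, the electronic energy at B3LYP-D3(BJ)/def2-SVP in the gas phase stands at 17.2 kcal/mol above the minimum at the reactant end of the path; C1-C4 is 1.52 Å long (bond order 0.95), C8-O9 is 1.45 Å long (0.91).

Which of C1-C4 and C8-O9 moves first along the path? The blind forecast that C1-C4 would change before C8-O9 along the path does not hold: along the path C8-O9 changes before C1-C4. In numbers, C8-O9 is half changed at 33% of the stretch of the path in which the bonds change, and C1-C4 is half changed at 65% of that stretch.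

Where does the transition state lie? The transition state comes at 60% of that stretch. At the transition state, C1-C4 is less advanced than C8-O9. For the character of that saddle point, the blind forecast that the transition state would be late holds: judged by how far the bond changes have come at the transition state, 63% on average (under 40% early, over 60% late), the transition state is late; the per cent of the stretch says where it lies on the way, which is another measure.

How high is the climb? In the calculation it is a 54.6 kcal/mol barrier in electronic energy above the minimum at the reactant end of the path at ωB97M-V/def2-TZVP//B3LYP-D3(BJ)/def2-SVP in the gas phase. Right beside it stands a 53.2 kcal/mol barrier in electronic energy above the minimum at the reactant end of the path at B3LYP-D3(BJ)/def2-SVP in the gas phase. The blind forecast of 44.0 kcal/mol for the barrier in electronic energy above the minimum at the reactant end of the path at B3LYP-D3(BJ)/def2-SVP in the gas phase came out 9.2 kcal/mol too low.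

Over the whole stretch, the blind forecast that the path would run in one stage holds: the path runs in one stage.

Back to C1-C4 and C8-O9 once more: 100% into the stretch of the path in which the bonds change, the electronic energy at B3LYP-D3(BJ)/def2-SVP in the gas phase stands at 36.3 kcal/mol above the minimum at the reactant end of the path; C1-C4 is 2.40 Å long (bond order 0.08), C8-O9 is 2.65 Å long (0.02).

Note: the point at 100% of that stretch is not the path's end: its energy stands 13.4 kcal/mol above the minimum at the product end of the path. The calculation gives a reaction energy in electronic energy between the minima at the two ends of the path at B3LYP-D3(BJ)/def2-SVP in the gas phase that comes to 22.9 kcal/mol.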